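Three bonds are at stake in `Brc1ccc([N:8]=[C:5]=[N:7]c2ccc(Br)cc2)cc1.[O:3]=[CH:10][OH:6]>>Brc1ccc([NH:8]/[C:5](=[N:7]/c2ccc(Br)cc2)[O:3][CH:10]=[O:6])cc1`: N8-H6 and C5-O3 form, and O6-H6 breaks. The step drawn here, read from left to right, is an addition of a carboxylic acid to a carbodiimide over a ring of six, giving the O-acylisourea. Partner A is `Brc1ccc([N:8]=[C:5]=[N:7]c2ccc(Br)cc2)cc1`, which bears C5, N7 and N8, and partner B is `[O:3]=[CH:10][OH:6]`, which bears O3, H6, O6 and C10.

Read the drawing with me. H6 sits on O6 in partner B, and it has to end up on N8. C5 is the carbon between N7 and N8, double-bonded to each, and each of those nitrogens carries a bromophenyl ring. O3 is the carbonyl oxygen of partner B. In the same step, C10-O6 rises to a double bond, O3-C10 drops to a single bond and N8-C5 drops to a single bond. So what do you need to ask? How many stages does the path have, how far has each bond come at the saddle point, and which partner gives electrons?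

Take the stages: the path has a single stage. What are the distances at the transition state? You find 1.21 Å for N8-H6 and 2.08 Å for C5-O3 and 1.28 Å for O6-H6 at the transition state. For comparison, the reactant end has O6-H6 measuring 1.00 Å at the reactant end of the path. The product end has N8-H6 measuring 1.02 Å at the product end of the path and C5-O3 measuring 1.41 Å.

How far has each bond come? For this question, charges are IAO charges and bond orders are Wiberg bond orders in the IAO basis, at B3LYP-D3(BJ)/def2-SVP. What of the two bonds to H6? Along the path N8-H6 and O6-H6 change together, and O6-H6 and N8-H6 are about equally far along at the transition state. Which of the two new bonds has come further? At the transition state, N8-H6 is further along than C5-O3, because the bond order of C5-O3 at the transition state, 0.24, is smaller than that of N8-H6, 0.50. Where does the saddle point lie between the two ends? On average the three forming and breaking bonds stand at 45% of their change in bond order at the transition state, and the saddle point is central.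

Which partner gives electrons? Partner A has given up 0.17 e of charge at the transition state, and partner B has taken up 0.17 e of charge at the transition state. Now look at the frontier orbitals: the gap from the HOMO of partner B to the LUMO of partner A at B3LYP-D3(BJ)/def2-SVP, 6.7 eV, is larger than the gap from the HOMO of partner A to the LUMO of partner B at B3LYP-D3(BJ)/def2-SVP, 6.3 eV.

Now turn to the energies. Unless something else is named, barriers are counted from the complex of the two partners and given in enthalpy, in the gas phase, at ωB97M-V/def2-TZVP//B3LYP-D3(BJ)/def2-SVP. What does it cost to bend each partner into shape? The electronic distortion energy of partner B at B3LYP-D3(BJ)/def2-SVP in the gas phase, 32.1 kcal/mol, is larger than that of partner A, 16.8 kcal/mol. Between the bent partners, the calculation finds an electronic interaction energy of -47.1 kcal/mol between the two distorted partners at the transition state at B3LYP-D3(BJ)/def2-SVP in the gas phase.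

How high is the climb? The step has a 14.8 kcal/mol barrier at ωB97M-V/def2-TZVP//B3LYP-D3(BJ)/def2-SVP in the gas phase, in enthalpy, above the complex of the two partners. And where does it end? You arrive at a reaction energy of -6.1 kcal/mol at ωB97M-V/def2-TZVP//B3LYP-D3(BJ)/def2-SVP in the gas phase, in enthalpy, between the minima at the two ends of the path.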